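As drawn, `C[C:6](=O)[NH:2][C:1](=O)[OH:8]>>C[C:6](=O)[OH:8].O=[C:1]=[NH:2]` places N2, which bears one hydrogen, between two carbonyl carbons. C6 carries a methyl group and a doubly bound oxygen; C1 carries a doubly bound oxygen and the hydroxyl oxygen O8. The class of this step gathers steps that start from one molecule, drawn from two public data sets and recomputed at one level, in each of which, as here, a carbon-oxygen bond forms, a carbon-nitrogen bond breaks, a carbon-oxygen bond breaks and a carbon-nitrogen single bond becomes a double bond. Of a structure only the changing bonds, and which of them have an atom in common, decide on membership; 10 non-hydrogen atoms is the largest member's size. The reactant is a carbamic acid with an acetyl group on its nitrogen, and the step takes this one open-chain molecule apart into two molecules. O8 is the atom that changes partner: it starts on C1 and ends on C6, three bonds away along the chain through N2. The C1-O8 bond breaks and the new C6-O8 bond forms. The N2-C6 bond breaks as well, which separates the acetyl carbon from the nitrogen, and N2-C1 rises to a double bond. At the saddle point the reacting atoms C1, N2, C6 and O8 form a ring of four atoms. New in acetic acid, `C[C:6](=O)[OH:8]`, is the bond from C6 to O8, which gives C6 a hydroxyl group where nitrogen stood. New in isocyanic acid, `[NH:2]=[C:1]=O`, is the double bond between N2 and C1, and C1 now bears two doubly bound neighbours, N2 and its oxygen. The two barriers told here count from the minimum at the reactant end of the path; in this class one molecule passes through the saddle point; all at B3LYP-D3(BJ)/def2-SVP, geometries and harmonic frequencies too, as an ideal gas at 298.15 K and 1 atm. Three terms lead from the electronic barrier to the free energy of activation: zero-point energy, thermal enthalpy, and minus the temperature times the entropy, each as a change. This step's barrier: 59.0 kcal/mol in electronic energy, 56.2 kcal/mol in free energy; the correction is -2.8 kcal/mol. Over 134 counted steps of the class: a median correction of -2.9 kcal/mol, -4.4 kcal/mol to -1.5 kcal/mol for four in five; this step's correction lies inside that range. With 2.9 kcal/mol taken off, the electronic barrier met the barrier in free energy within 1.5 kcal/mol in at least four of five counted steps; the same serves for a further step of the class. For this step the median correction gives 56.1 kcal/mol, the computed barrier 56.2 kcal/mol: a gap of 0.1 kcal/mol, inside the margin.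

How often such an estimate holds was counted on some computed cases of the class; for further cases it may hold less often.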